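Read as drawn, both reactions join one aldehyde, `O=CCc1ncco1`, to a diene that bears a group on one of its ends: the methoxymethyl member starts from `C=C/C=C/COC` and the 2-furyl member from `C=C/C=C/c1ccco1`. The methoxymethyl reaction is drawn as `COC/[CH:6]=[CH:1]/[CH:9]=[CH2:2].c1coc(C[CH:5]=[O:4])n1>>COC[C@H:6]1[CH:1]=[CH:9][CH2:2][O:4][C@H:5]1Cc1ncco1`, and the 2-furyl reaction differs from it in that one group alone. In both, C6-C5 and C2-O4 form, and the product, `COC[C@H:6]1[CH:1]=[CH:9][CH2:2][O:4][C@H:5]1Cc1ncco1` for the methoxymethyl member and `[CH:9]1=[CH:1][C@@H:6](c2ccco2)[C@@H:5](Cc2ncco2)[O:4][CH2:2]1` for the 2-furyl member, carries a six-membered ring of C6, C1, C9, C2, O4 and C5. C5-O4, C6-C1 and C9-C2 drop to single bonds, and C1-C9 rises to a double bond. The varied group stands on C6 itself, an atom that gains a bond to the carbonyl carbon C5. The ring of the 2-furyl group is bonded directly to C6, whereas the oxygen of the methoxymethyl group is separated from C6 by one saturated carbon.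

From the structures one would expect a normal-demand cycloaddition with the carbonyl as the electron-poor component. The forecaster reasoned that the barrier should fall as the diene became more electron-rich. The forecaster argued that the furan oxygen would donate through its ring into the diene and, mistakenly, that the occupied frontier orbital would gain weight at C6; a donor on C6 instead leaves the larger weight at the diene's far end, C2. The forecaster judged that the methoxymethyl oxygen could not donate into the pi system across its saturated carbon. The forecaster expected the 2-furyl member to have the lower barrier by a clear margin.

Here the level is ωB97M-V/def2-TZVP//B3LYP-D3(BJ)/def2-SVP in the gas phase, energies are told in electronic energy and a barrier is measured from the separated molecules, save where something else is named. On the direction of the effect, the blind forecast that the 2-furyl member would have the lower barrier does not hold: the barrier in electronic energy above the separated molecules at ωB97M-V/def2-TZVP//B3LYP-D3(BJ)/def2-SVP in the gas phase for the methoxymethyl member, 21.1 kcal/mol, is lower than that for the 2-furyl member, 22.9 kcal/mol. The blind forecast of 3.0 kcal/mol for the gap by which the 2-furyl member would lie below the other, both barriers taken in electronic energy above the separated molecules at ωB97M-V/def2-TZVP//B3LYP-D3(BJ)/def2-SVP in the gas phase, came out 4.8 kcal/mol too large. Between the members, the barrier in electronic energy above the separated molecules at ωB97M-V/def2-TZVP//B3LYP-D3(BJ)/def2-SVP in the gas phase of the methoxymethyl member lies 1.8 kcal/mol below that of the 2-furyl member.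

At the transition state of each member, endo in both cases, the reacting atoms form a ring of six atoms. By bond order is meant the Wiberg bond order in the IAO basis, at B3LYP-D3(BJ)/def2-SVP. With the change made on C6, the bond to ask about is C6-C5, and then C2-O4. The optimised structure of the 2-furyl member has 2.08 Å for C6-C5 and 1.92 Å for C2-O4 at the transition state of the 2-furyl member, and that of the methoxymethyl member has 2.06 Å for C6-C5 and 1.96 Å for C2-O4 at the transition state of the methoxymethyl member. The two members are about the same in the C6-C5 distance, the share of its change in bond order that C6-C5 has made and the share of its change in bond order that C2-O4 has made, all at the transition state. For C2-O4, C2-O4 at the transition state of the methoxymethyl member, 1.96 Å, is longer than that bond at the transition state of the 2-furyl member, 1.92 Å. As to the position along the path, the transition state is central in both members.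

As for where the step ends, the reaction energy in electronic energy between the separate, relaxed molecules of the two sides at ωB97M-V/def2-TZVP//B3LYP-D3(BJ)/def2-SVP in the gas phase for the methoxymethyl member, -30.5 kcal/mol, is lower than that for the 2-furyl member, -26.4 kcal/mol. Beside the barriers already named stands a second pair: the barrier in electronic energy above the separated molecules at B3LYP-D3(BJ)/def2-SVP in the gas phase for the 2-furyl member, 18.6 kcal/mol, is higher than that for the methoxymethyl member, 14.9 kcal/mol.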